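A: Here is the reactant, `C=[CH:5][CH:7](C(C)(C)[C:1](C)=[O:8])[OH:2]`, and the product, `C=[CH:5][C:1](C)(C(C)(C)[CH:7]=[O:2])[OH:8]`. On seeing them, the forecaster thought of a vinyl group handed from the carbinol carbon to the ketone carbon. It reasoned that a proton shift between the two oxygens would go along with that transfer.

B: Let me read the bonds off the drawing. C7-C5 breaks and C1-C5 forms. O2-H2 breaks and O8-H2 forms. Where did the forecaster go from there?

A: The forecaster pictured a cyclic array of the reacting atoms. It reasoned that the two methyl groups on the tether carbon would help the chain reach that arrangement. It also thought that the pi system of the vinyl group could steady the migrating carbon.

B: That would speak for an easy climb. Was that the guess?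

A: The forecaster argued that both carbon-carbon changes and the proton shift would have to happen without any charge-separated intermediate. A costly climb was therefore expected.

B: And the proton?

A: The forecaster reasoned that the proton should sit roughly midway between the oxygens. It expected the proton a little closer to the donor oxygen, since it thought the carbon framework would be only partly reorganized. The forecaster judged bond breaking and bond forming to be nearly balanced, and it concluded that the transition state would be central.

B: Then to the calculation. What does the optimised saddle point look like?

A: The reacting atoms form a ring of six atoms, and the structure has a single imaginary frequency of 740i cm-1. Start with the proton's new partner: the geometry shows O8-H2 at 1.07 Å at the transition state.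

B: Against the estimate for that distance?

A: The forecast of 1.28 Å for O8-H2 is 0.21 Å longer than the calculated value.

B: And the bond to the old oxygen?

A: The reactant end has O2-H2 at 0.98 Å at the reactant end of the path, and the saddle point has O2-H2 at 1.43 Å at the transition state. On that length, the forecast of 1.18 Å for O2-H2 is 0.25 Å shorter than the calculated value.

B: What of the carbon skeleton at the same point?

A: The vinyl carbon stands between its two partners, with C7-C5 at 1.91 Å and C1-C5 at 2.05 Å.

B: Lengths of different kinds of bond are awkward to set side by side. Is there a common measure?

A: Yes; bond orders are Wiberg bond orders in the IAO basis and charges are IAO charges, at B3LYP-D3(BJ)/def2-SVP. For the proton, O2-H2 has made 73% of its change in bond order at the transition state, and O8-H2 has made 72% of its change in bond order. For the carbons, C7-C5 has made 48% of its change in bond order, and C1-C5 has made 41% of its change in bond order.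

B: And over all four?

A: On average the four forming and breaking bonds stand at 59% of their change in bond order. As to where the saddle point lies along the way, the blind forecast that the transition state would be central holds: the transition state is central.

B: Which motion carries the system over the top?

A: In the mode itself, of the stretching of the four forming and breaking bonds in the imaginary mode, O2-H2 makes up 49%.

B: That leaves the energy. How is it counted?

A: A word on convention: what follows is electronic energy at ωB97M-V/def2-TZVP on geometries from B3LYP-D3(BJ)/def2-SVP in the gas phase wherever nothing else is named, with each barrier counted from the minimum at the reactant end of the path. The two ends are separated by a reaction energy of 5.0 kcal/mol in electronic energy between the minima at the two ends of the path at ωB97M-V/def2-TZVP//B3LYP-D3(BJ)/def2-SVP in the gas phase.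

B: How high is the climb?

A: The calculation finds a 62.0 kcal/mol barrier in electronic energy above the minimum at the reactant end of the path at ωB97M-V/def2-TZVP//B3LYP-D3(BJ)/def2-SVP in the gas phase.

B: And beside the estimate?

A: For this height, the blind forecast of 39.0 kcal/mol for the barrier in electronic energy above the minimum at the reactant end of the path at ωB97M-V/def2-TZVP//B3LYP-D3(BJ)/def2-SVP in the gas phase lies 23.0 kcal/mol under the calculated value.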